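The question: in the step `C#[C:3][CH:4](N)/[CH:6]=[CH:8]\[CH3:7]>>N/[CH:4]=[CH:6]/[CH:8]=[CH2:7].C#[CH:3]`, which bonds change, and how high is the barrier? As drawn, C4 carries the amino group, one hydrogen and, through C3, the ethynyl group, and it is bonded to C6 of the double bond C6-C8; the other end of that double bond, C8, carries the methyl group C7, which stands cis to C4 across C6-C8.

The class of this step gathers steps that start from one molecule, drawn from two public data sets and recomputed at one level, in each of which, as here, a carbon-hydrogen bond forms, a carbon-carbon bond breaks, a carbon-hydrogen bond breaks, two carbon-carbon single bonds become double bonds and a carbon-carbon double bond becomes a single bond. In the steps of one class the same bonds change and the same ones share an atom; the members have at most 9 non-hydrogen atoms.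

The reactant `C#[C:3][CH:4](N)/[CH:6]=[CH:8]\[CH3:7]` is an open-chain amine: a terminal alkyne and a cis alkene flank C4, the carbon that bears the nitrogen. C3 is the inner alkyne carbon, and H7 is one of the three hydrogens of the methyl group on C8. C7-H7 breaks and C3-H7 forms, so H7 ends up on C3. C4-C3 breaks, and this cuts the ethynyl group from the chain. C6-C8 drops to a single bond. At the saddle point the reacting atoms C3, C4, C6, C8, C7 and H7 form a ring of six atoms. Two molecules result. One is ethyne `C#[CH:3]`, in which C3 now bears the former H7. The other is the amino diene `[CH2:7]=[CH:8]/[CH:6]=[CH:4]/N`, with C4-C6 and C7-C8 as its new double bonds: C4 now bears the amino group at a double bond, trans to C8 across C4-C6, and C7 is a methylene end.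

One level throughout, B3LYP-D3(BJ)/def2-SVP, geometries and harmonic frequencies included; 298.15 K, an ideal gas at 1 atm; in this class one molecule passes through the saddle point; each barrier is taken from the minimum at the reactant end of the path. Zero-point energy, thermal enthalpy and entropy all change on the way up; the first two changes, and minus the temperature times the third, make the electronic barrier a free energy of activation. The electronic barrier of this step, 50.1 kcal/mol, becomes 48.3 kcal/mol in free energy: the correction amounts to -1.8 kcal/mol. -4.2 kcal/mol is the median correction over 30 of the class's steps, and -5.5 kcal/mol to -2.7 kcal/mol holds four in five of them; the step told here lies over that range. The rule to carry over: electronic barrier less 4.2 kcal/mol gives the barrier in free energy, within 1.5 kcal/mol for at least four in five counted steps. What the median correction gives here, 45.9 kcal/mol, misses the computed 48.3 kcal/mol by 2.4 kcal/mol: outside the margin. On the same geometries the more reliable ωB97M-V/def2-TZVP gives this step an electronic barrier of 58.7 kcal/mol.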